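Take the two molecules as drawn and look at what sits on the reacting atoms. In `C[N+:6](=[CH2:3])[N-:1]C(=O)C(F)(F)F` the anionic nitrogen N1 carries a trifluoroacetyl group, and the cationic nitrogen N6 carries a methyl group. N6 is also double-bonded to the methylene carbon C3. In `c1coc([C:9]#[CH:2])n1` the triple bond joins C9, which bears the oxazolyl ring, to the terminal carbon C2, which bears only a hydrogen. C9 is the substituted carbon, and that gives the two paths you are about to meet their names.

What can these molecules do to each other? C3 and N1 are the two ends of the first molecule, and C2 and C9 are the two ends of the triple bond. A new ring can close in two ways. On the substituted carbon at nitrogen path, C3-C2 forms and N1-C9 forms: `C[N+:6](=[CH2:3])[N-:1]C(=O)C(F)(F)F.c1coc([C:9]#[CH:2])n1>>C[N:6]1[CH2:3][CH:2]=[C:9](c2ncco2)[N:1]1C(=O)C(F)(F)F`. On the substituted carbon at carbon path, C3-C9 forms and N1-C2 forms: `C[N+:6](=[CH2:3])[N-:1]C(=O)C(F)(F)F.c1coc([C:9]#[CH:2])n1>>C[N:6]1[CH2:3][C:9](c2ncco2)=[CH:2][N:1]1C(=O)C(F)(F)F`. On both paths C3-N6 drops to a single bond and C2-C9 drops to a double bond. The two products differ in where the oxazolyl ring stands: on the ring carbon bonded to N1, or on the ring carbon bonded to C3.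

Which path should carry the lower barrier? The forecaster reasoned that the trifluoroacetyl group would drain electron density from N1. That should make the first molecule the electron-poor partner and the alkyne the electron-rich one. The forecaster thought that the unoccupied orbital of the first molecule would be weighted on C3. That would make C3 the electrophilic end. The forecaster reasoned that the oxazolyl ring would polarize the occupied orbital of the alkyne toward C2. That would make C2 the nucleophilic end. Matching these ends would put C3 onto C2 and N1 onto C9. The forecaster expected that the oxazolyl ring would stabilize positive charge on C9. The forecaster judged that the oxazolyl ring beside the trifluoroacetyl group would narrow the gap without overturning that preference. The forecaster expected that the substituted carbon at nitrogen path would have the lower barrier, and it guessed the size of the gap as well.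

For the energies, what follows is electronic energy at ωB97M-V/def2-TZVP on geometries from B3LYP-D3(BJ)/def2-SVP in the gas phase, with each barrier counted from the separated molecules, wherever nothing else is named. Concerning the order of the two paths, the blind forecast that the substituted carbon at nitrogen path would have the lower barrier does not hold: the barrier in electronic energy above the separated molecules at ωB97M-V/def2-TZVP//B3LYP-D3(BJ)/def2-SVP in the gas phase on the substituted carbon at nitrogen path, 12.3 kcal/mol, is higher than that on the substituted carbon at carbon path, 7.3 kcal/mol. The blind forecast of 3.0 kcal/mol for the gap by which the substituted carbon at nitrogen path would lie below the other, both barriers taken in electronic energy above the separated molecules at ωB97M-V/def2-TZVP//B3LYP-D3(BJ)/def2-SVP in the gas phase, came out 8.0 kcal/mol too large.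

Now follow each path to its transition state, with one convention in hand: by bond order is meant the Wiberg bond order in the IAO basis, by charge the IAO charge, at B3LYP-D3(BJ)/def2-SVP. Begin with the path that puts C9 on N1. C3-C2 has made 37% of its change in bond order at the transition state of the substituted carbon at nitrogen path, and N1-C9 has made 13% of its change in bond order. Set the two new bonds against each other and you get this: at the transition state of the substituted carbon at nitrogen path, C3-C2 is further along than N1-C9. Now turn to the other path. C3-C9 has made 28% of its change in bond order at the transition state of the substituted carbon at carbon path, and N1-C2 has made 23% of its change in bond order. Here the two new bonds compare differently: C3-C9 and N1-C2 are about equally far along at the transition state of the substituted carbon at carbon path. And where does each saddle point stand along its path? The transition state is early in both paths.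

What do you get when you set the two barriers side by side? The barrier in electronic energy above the separated molecules at ωB97M-V/def2-TZVP//B3LYP-D3(BJ)/def2-SVP in the gas phase of the substituted carbon at nitrogen path lies 5.0 kcal/mol above that of the substituted carbon at carbon path. The substituted carbon at carbon path is favoured over the substituted carbon at nitrogen path, of the paths computed.

What sets the two transition states apart? Start with the two atoms of the first molecule that make new bonds. The charge on C3 at the transition state of the substituted carbon at carbon path, -0.12 e, and that at the transition state of the substituted carbon at nitrogen path, -0.13 e, are about the same. The charge on N1 at the transition state of the substituted carbon at carbon path, -0.30 e, is more positive than that at the transition state of the substituted carbon at nitrogen path, -0.33 e. Then go to the two alkyne carbons, taking one path at a time. Here you find C2 with a charge of -0.20 e at the transition state of the substituted carbon at nitrogen path and C9 with a charge of 0.01 e. Across the fork you find C9 with a charge of -0.12 e at the transition state of the substituted carbon at carbon path and C2 with a charge of -0.12 e.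

And the products? The reaction energy in electronic energy between the separate, relaxed molecules of the two sides at ωB97M-V/def2-TZVP//B3LYP-D3(BJ)/def2-SVP in the gas phase on the substituted carbon at nitrogen path, -60.9 kcal/mol, is higher than that on the substituted carbon at carbon path, -64.6 kcal/mol.

Where do the two barriers stand at the level of the geometries? The barrier in electronic energy above the separated molecules at B3LYP-D3(BJ)/def2-SVP in the gas phase on the substituted carbon at nitrogen path, 4.4 kcal/mol, is higher than that on the substituted carbon at carbon path, 1.5 kcal/mol.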